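On seeing the two structures, the forecaster thought of a bimolecular substitution at a primary carbon. The reaction is `C[S-:2].COC[CH2:8][Br:1]>>COC[CH2:8][S:2]C.[Br-:1]`, and partner A is `C[S-:2]`, which bears S2, and partner B is `COC[CH2:8][Br:1]`, which bears Br1 and C8. As drawn, the sulfur carries the formal negative charge, C8 is a methylene carbon joined to bromine on one side and to a methoxymethyl group on the other, and bromide leaves as the free anion. S2-C8 forms and C8-Br1 breaks.

The forecaster pictured the sulfur approaching C8 from the side opposite the bromine. It reasoned that a soft, polarizable nucleophile and a soft leaving group would be well paired, so that the intrinsic barrier should be low for a substitution. The methoxymethyl group was thought to leave the approach open, and its oxygen was expected to help a little with the negative charge spreading along the reacting axis. In the forecaster's view the aprotic polar medium would stabilise the localised anion only weakly, and that should keep the barrier down. The forecaster reasoned that counting from the complex of the two molecules would add something to the climb. As to geometry, the forecaster assumed that both changing bonds would be stretched to a like degree beyond their normal lengths, and it reasoned that the transition state would therefore be central.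

The calculated path can now be followed in the same order, geometry before energy. To begin with its shape, the path runs in one stage, and the saddle point is characterised by a single imaginary frequency of 382i cm-1. Within that mode, S2-C8 makes up 54% of the stretching of the two forming and breaking bonds in the imaginary mode, while C8-Br1 makes up 46% of the stretching of the two forming and breaking bonds in the imaginary mode. The optimised saddle point has an angle S2-C8-Br1 of 157° at the transition state.

The forming bond comes next. The optimised structures place S2-C8 at 2.78 Å at the transition state, against S2-C8 at 1.83 Å at the product end of the path. The blind forecast of 2.45 Å for S2-C8 at the transition state was 0.33 Å too short. For the breaking bond the corresponding values are C8-Br1 at 1.99 Å at the reactant end of the path and C8-Br1 at 2.37 Å at the transition state. On this second distance, the forecast of 2.45 Å for C8-Br1 was 0.08 Å too long, which counts as a hit.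

Lengths alone do not say how much bonding has been exchanged, and a bond-order analysis is needed; here the bond orders are of Wiberg's kind, in the IAO basis and the charges are IAO charges, at B3LYP-D3(BJ)/ma-def2-SVP (with p functions on hydrogen). The analysis yields an S2-C8 bond order of 0.30 at the transition state and a C8-Br1 bond order of 0.57. Expressed as progress, S2-C8 stands at 28% of its change in bond order and C8-Br1 stands at 41% of its change in bond order. Averaged, the two forming and breaking bonds have made 34% of their change in bond order on average. Concerning the position of the saddle point along the path, the blind forecast that the transition state would be central does not hold: the saddle point is early.

The charges describe the same structure from another side. The sulfur goes from S2 with a charge of -0.88 e at the reactant end of the path to S2 with a charge of -0.67 e at the transition state. The bromine is found as Br1 with a charge of -0.14 e at the reactant end of the path and as Br1 with a charge of -0.53 e at the transition state. By fragments, partner A has given up 0.26 e of charge at the transition state.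

The energies remain. Their convention is as follows: barriers are counted from the complex of the two partners; the geometries were optimised in that medium too; unless something else is named they are given in electronic energy, in a conductor-like polarizable continuum model of acetonitrile, at ωB97M-V/def2-TZVP//B3LYP-D3(BJ)/ma-def2-SVP (with p functions on hydrogen). The thermodynamic side of the step is given by a reaction energy in electronic energy between the minima at the two ends of the path at ωB97M-V/def2-TZVP//B3LYP-D3(BJ)/ma-def2-SVP (with p functions on hydrogen) in a conductor-like polarizable continuum model of acetonitrile that comes to -39.2 kcal/mol. How much the height depends on the functional can be read from single points on fixed geometries: keeping the structures of the saddle point and of the minima on both sides as B3LYP-D3(BJ)/ma-def2-SVP (with p functions on hydrogen) gave them, the barrier in electronic energy above the complex of the two partners in a conductor-like polarizable continuum model of acetonitrile is 11.1 kcal/mol at B3LYP-D3(BJ)/ma-def2-SVP (with p functions on hydrogen), 13.9 kcal/mol at M06-2X/def2-TZVP, 12.6 kcal/mol at PBE0-D3(BJ)/def2-TZVP, 16.0 kcal/mol at ωB97X-D/def2-TZVP and 15.1 kcal/mol at ωB97M-V/def2-TZVP. With respect to the last of these values, the blind forecast of 13.0 kcal/mol for the barrier in electronic energy above the complex of the two partners at ωB97M-V/def2-TZVP//B3LYP-D3(BJ)/ma-def2-SVP (with p functions on hydrogen) in a conductor-like polarizable continuum model of acetonitrile was 2.1 kcal/mol too low.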